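As a synthetic chemist I start with the drawing: `CC(C)[S@@:9](=[O:1])[S:8][CH2:2]c1cccc(F)c1>>CC(C)[S:9][OH:1].Fc1cccc([CH:2]=[S:8])c1`. S9 carries an isopropyl group and the oxygen O1. Its other neighbour is S8, which links it to C2, a benzylic carbon that bears H2 and a ring with a fluorine in the meta position. Reading from left to right, the O1-H2 bond forms, while the C2-H2 bond and the S8-S9 bond break. In the products, C2-S8 rises to a double bond and S9-O1 drops to a single bond. At the transition state the reacting atoms form a ring of five atoms.

The step drawn here, read from left to right, is a syn elimination of a thiosulfinate over five centres, giving a thiocarbonyl compound and a sulfenic acid.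

From these structures the forecaster reasoned that the S8-S9 bond was weak and cheap to break. It thought that this weakness should keep the barrier down. The forecaster expected the hydrogen on C2 to come away fairly easily. It reasoned that the transferring hydrogen would still be poorly supported at the saddle point, which would push the barrier back up somewhat. For the overall balance, the forecaster reasoned that a weak sulfur-sulfur bond and a carbon-hydrogen bond would be traded for an oxygen-hydrogen bond and a poor carbon-sulfur pi bond. The step should therefore cost energy, with conjugation to the ring expected to soften that cost.

So how high is the climb? The setting, unless another is named: electronic energy, ωB97M-V/def2-TZVP//B3LYP-D3(BJ)/def2-SVP, the gas phase, with a barrier measured from the reactant at its lowest located minimum. The saddle point stands at a 26.3 kcal/mol barrier above the reactant at its lowest located minimum, in electronic energy at ωB97M-V/def2-TZVP//B3LYP-D3(BJ)/def2-SVP in the gas phase. The blind forecast of 31.0 kcal/mol for the barrier in electronic energy above the reactant at its lowest located minimum at ωB97M-V/def2-TZVP//B3LYP-D3(BJ)/def2-SVP in the gas phase was 4.7 kcal/mol too high.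

Now keep the structures and change the method: on the geometries optimised at B3LYP-D3(BJ)/def2-SVP, the saddle point's and those of the minima on both sides, the barrier in electronic energy above the reactant at its lowest located minimum in the gas phase comes to 15.5 kcal/mol at B3LYP-D3(BJ)/def2-SVP, 22.9 kcal/mol at B3LYP-D3(BJ)/def2-TZVP, 20.0 kcal/mol at M06-2X/6-311+G(d,p), 19.0 kcal/mol at ωB97X-D/def2-SVP and 26.3 kcal/mol at ωB97M-V/def2-TZVP. Each of these can also be set against the method that made the geometries. With B3LYP-D3(BJ)/def2-SVP as the reference, B3LYP-D3(BJ)/def2-TZVP//B3LYP-D3(BJ)/def2-SVP gives a barrier, counted from the reactant at its lowest located minimum, that is 7.4 kcal/mol higher, in electronic energy in the gas phase. Next, with B3LYP-D3(BJ)/def2-SVP as the reference, M06-2X/6-311+G(d,p)//B3LYP-D3(BJ)/def2-SVP gives a barrier, counted from the reactant at its lowest located minimum, that is 4.5 kcal/mol higher, in electronic energy in the gas phase. Likewise, with B3LYP-D3(BJ)/def2-SVP as the reference, ωB97X-D/def2-SVP//B3LYP-D3(BJ)/def2-SVP gives a barrier, counted from the reactant at its lowest located minimum, that is 3.5 kcal/mol higher, in electronic energy in the gas phase.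

That leaves the place where the step ends. The path closes with a 15.4 kcal/mol reaction energy between the minima at the two ends of the path, in electronic energy at ωB97M-V/def2-TZVP//B3LYP-D3(BJ)/def2-SVP in the gas phase. The calculation also has a 5.3 kcal/mol reaction energy between the minima at the two ends of the path, in electronic energy at B3LYP-D3(BJ)/def2-SVP in the gas phase. The products come out at a 20.5 kcal/mol reaction energy between the separate, relaxed molecules of the two sides, in electronic energy at ωB97M-V/def2-TZVP//B3LYP-D3(BJ)/def2-SVP in the gas phase. As for the end of the step, the blind forecast of 13.0 kcal/mol for the reaction energy in electronic energy between the separate, relaxed molecules of the two sides at ωB97M-V/def2-TZVP//B3LYP-D3(BJ)/def2-SVP in the gas phase was 7.5 kcal/mol too low.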